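On seeing `[CH2:8]=[CH:1][CH2:2][O:4][C:5](=[CH2:9])CC` and `[CH2:2]=[CH:1][CH2:8][CH2:9][C:5](=[O:4])CC`, the forecaster thought of six atoms exchanging their bonds in one ring. The drawn structures say which atoms these are. O4 carries the allyl group through C2 and is joined to C5, which bears the ethyl group and the methylene end C9. C9-C8 forms, O4-C2 breaks. The transition state asked about is the chair, with the reacting atoms in a ring of six atoms.

What has to be known before a barrier can be named? The forecaster reasoned from the product that a ketone group would replace a weaker double bond between carbons. It reasoned that this gain should push the transition state toward the reactant side in bond making. The forecaster argued as well that oxygen would tolerate partial negative charge, so that the cleavage at oxygen should be somewhat advanced. The new carbon-carbon contact was expected to be still long, and the carbon-oxygen bond was expected to be stretched beyond its single-bond length. Weighing both, the forecaster concluded that the transition state would be central.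

For the height, the forecaster assumed that the ethyl group on C5 would be a weak donor and should bring the barrier down slightly against an unsubstituted parent. It thought that the other reacting positions, being unsubstituted, should add no further penalty in the chair. The forecaster judged that the alkyl assistance and the entropy cost of the ring would roughly cancel, and that the barrier should stay that of a parent-like case.

Now the calculation, one question at a time. How far apart are the two carbons that are to be joined? The optimised saddle point has a C9-C8 distance of 2.33 Å at the transition state, and the same pair ends at a C9-C8 distance of 1.54 Å at the product end of the path. On this distance, the blind forecast of 2.25 Å for C9-C8 at the transition state came out 0.08 Å too short, which counts as a hit.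

How far has the bond at oxygen been stretched? It starts from an O4-C2 distance of 1.42 Å at the reactant end of the path, and the saddle point shows an O4-C2 distance of 1.89 Å at the transition state. The forecast of 1.95 Å for O4-C2 came out 0.06 Å too long, which counts as a hit.

Lengths alone do not say how much bonding is left, and a measure has to be fixed: the charges are IAO charges and the bond orders are of Wiberg's kind, in the IAO basis, at B3LYP-D3(BJ)/def2-SVP. By that measure the calculation finds a bond order of 0.32 for C9-C8 at the transition state and a bond order of 0.46 for O4-C2. How much of its change has each bond gone through? C9-C8 has covered 32% of the way to its product bond order, while O4-C2 has covered 51% of the way to its product bond order. The four bonds of the ring that only change their order can be asked as well. On the side of the oxygen there are a bond order of 1.34 for C5-O4 and a bond order of 1.50 for C9-C5; on the allyl side, a bond order of 1.37 for C2-C1 and a bond order of 1.55 for C1-C8. Where does that place the saddle point between the two ends? On average the two forming and breaking bonds stand at 41% of their change in bond order. As to the position, the blind forecast that the transition state would be central holds: this is a central transition state.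

Does charge gather anywhere on the way? The oxygen goes from O4 with a charge of -0.36 e at the reactant end of the path to O4 with a charge of -0.43 e at the transition state. The carbon it leaves goes from C2 with a charge of -0.04 e at the reactant end of the path to C2 with a charge of -0.12 e at the transition state.

What remains is the energy, and a convention is needed for it: unless something else is named, an energy here is a free energy (low modes after Grimme, 1 M) at PBE0-D3(BJ)/def2-TZVP on geometries from B3LYP-D3(BJ)/def2-SVP in the gas phase, and a barrier is counted from the reactant at its lowest located minimum. The two sides of the reaction are separated by a reaction energy of -21.0 kcal/mol in free energy (low modes after Grimme, 1 M) between the separate, relaxed molecules of the two sides at PBE0-D3(BJ)/def2-TZVP//B3LYP-D3(BJ)/def2-SVP in the gas phase. How high is the chair above its starting point? The computed answer is a barrier in free energy (low modes after Grimme, 1 M) above the reactant at its lowest located minimum at PBE0-D3(BJ)/def2-TZVP//B3LYP-D3(BJ)/def2-SVP in the gas phase that comes to 28.5 kcal/mol. For the height, the blind forecast of 29.0 kcal/mol for the barrier in free energy (low modes after Grimme, 1 M) above the reactant at its lowest located minimum at PBE0-D3(BJ)/def2-TZVP//B3LYP-D3(BJ)/def2-SVP in the gas phase came out 0.5 kcal/mol too high, which counts as a hit.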